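Put yourself where the forecaster stood. It had the structures, the bonds that change, the level, the medium and the question; it had no energy, no length and no charge from the calculation. You can start from the same view, so here is the step as drawn: `C[C:4]1=[CH:2][CH2:5][CH:9]=[C:3](c2ccc(Br)cc2)[CH2:7]1>>C[c:4]1[cH:2][cH:5][cH:9][c:3](-c2ccc(Br)cc2)[cH:7]1.[H][H]`.

As drawn, from left to right, this step is a loss of dihydrogen from a cyclohexa-1,4-diene to an arene.

What can you read off the drawing? The ring of the reactant has six carbons. Two of them, C5 and C7, are saturated, and they stand across the ring from each other. C5 carries H5 and C7 carries H7. The two double bonds are drawn at C2-C4 and C3-C9, a methyl group sits on C4 and a bromophenyl group sits on C3. On the right of the arrow, H5 and H7 have left as one molecule, so H5-H7 forms, while H5-C5 and C7-H7 break.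

How high should the barrier be, seen from there? The forecaster reasoned that the cost would lie in stretching two carbon-hydrogen bonds at once. The forecaster judged that the methyl and bromophenyl groups would shift that cost only slightly, since neither stands on a reacting carbon. It expected a barrier close to that of the unsubstituted ring.

And how far should the bonds stretch? The forecaster pictured both carbon-hydrogen bonds stretched past their normal length at the saddle point. The new bond between the two hydrogens would already be formed, and it would still be longer than in free dihydrogen.

What should the saddle point look like overall? The forecaster reasoned that the step would run downhill but would need all this stretching before the new arene ring paid anything back. The forecaster concluded that the transition state would sit near the middle of the path, resembling neither end.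

Turn now to the calculation, and note its terms: what follows is free energy (low modes after Grimme, 1 atm) at ωB97X-D/def2-TZVP on geometries from B3LYP-D3(BJ)/def2-SVP in the gas phase wherever nothing else is named, with each barrier counted from the minimum at the reactant end of the path. The path has a single stage.

Start with the overall balance of the step, where the calculation finds a reaction energy of -7.6 kcal/mol in free energy (low modes after Grimme, 1 atm) between the minima at the two ends of the path at ωB97X-D/def2-TZVP//B3LYP-D3(BJ)/def2-SVP in the gas phase.

How high is the climb on the way there? Keeping the structures of the saddle point and of the minima on both sides as B3LYP-D3(BJ)/def2-SVP gave them, the barrier in free energy (low modes after Grimme, 1 atm) above the minimum at the reactant end of the path in the gas phase is 42.2 kcal/mol at B3LYP-D3(BJ)/def2-SVP, 47.1 kcal/mol at B3LYP/6-31G(d), 42.6 kcal/mol at B3LYP-D3(BJ)/def2-TZVP, 48.1 kcal/mol at M06-2X/6-31G(d) and 47.4 kcal/mol at ωB97X-D/def2-TZVP. The blind forecast of 44.0 kcal/mol for the barrier in free energy (low modes after Grimme, 1 atm) above the minimum at the reactant end of the path at ωB97X-D/def2-TZVP//B3LYP-D3(BJ)/def2-SVP in the gas phase lies 3.4 kcal/mol under the calculated value.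

Does a continuum medium around the molecule change the climb? Going from the gas phase to a conductor-like polarizable continuum model of acetonitrile at B3LYP-D3(BJ)/def2-SVP, in electronic energy, moves the barrier, counted from the minimum at the reactant end of the path, by 0.3 kcal/mol, which counts as about the same. Beside it, going from the gas phase to a conductor-like polarizable continuum model of toluene at B3LYP-D3(BJ)/def2-SVP, in electronic energy, moves the barrier, counted from the minimum at the reactant end of the path, by 0.2 kcal/mol, which counts as about the same.

Now the geometry. The optimised reactant has H5-C5 measuring 1.11 Å at the reactant end of the path and C7-H7 measuring 1.11 Å. The departing molecule has H5-H7 measuring 0.76 Å at the product end of the path. Between those ends, the optimised saddle structure has H5-H7 measuring 1.03 Å at the transition state. The forecast of 1.04 Å for H5-H7 is 0.01 Å longer than the calculated value and counts as a hit.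

On the carbon side there is H5-C5 measuring 1.51 Å. The forecast of 1.47 Å for H5-C5 is 0.04 Å shorter than the calculated value and counts as a hit.

How do the two breaking bonds compare? H5-C5 at the transition state, 1.51 Å, and C7-H7, 1.50 Å, are about the same.

Lengths are one ruler, and you have two others. The bond orders are of Wiberg's kind, in the IAO basis and the charges are IAO charges, at B3LYP-D3(BJ)/def2-SVP. The three reacting bonds show an H5-H7 bond order of 0.43 at the transition state, an H5-C5 bond order of 0.45 and a C7-H7 bond order of 0.46.

What is the ring doing meanwhile? Around C5 you find a C5-C2 bond order of 1.19 and a C5-C9 bond order of 1.20. Around C7 you find a C4-C7 bond order of 1.17 and a C7-C3 bond order of 1.16. The two bonds drawn double in the reactant stand at a C2-C4 bond order of 1.67 and a C3-C9 bond order of 1.62.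

Next, set the charges of one departing hydrogen and its carbon side by side. For the hydrogen, the path has H5 with a charge of 0.14 e at the reactant end of the path and H5 with a charge of 0.03 e at the transition state. For its carbon, the path has C5 with a charge of -0.24 e at the reactant end of the path and C5 with a charge of -0.15 e at the transition state.

How far have the reacting bonds come, then? H5-H7 has made 43% of its change in bond order. H5-C5 has made 51% of its change in bond order, and C7-H7 has made 50% of its change in bond order. H5-C5 and C7-H7 are about equally far along at the transition state, and along the path H5-C5 and C7-H7 change together. On average the three forming and breaking bonds stand at 48% of their change in bond order at the transition state.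

The blind forecast that the transition state would be central holds: this is a central transition state.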